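I begin with the drawing: `COc1cc[n:4]cc1.C[C@@:7]1(C(F)(F)F)[O:9][O:2]1>>COc1cc[n+:4]([O-:9])cc1.C[C:7](C(F)(F)F)=[O:2]`. The forecaster reasoned that the lone pair on N4 should attack O9 along the axis of the weak oxygen-oxygen bond. The step drawn here, read from left to right, is an oxidation of a pyridine at nitrogen to its N-oxide by a dioxirane. Partner A is `COc1cc[n:4]cc1`, which bears N4, and partner B is `C[C:7]1(C(F)(F)F)[O:9][O:2]1`, which bears O2, C7 and O9.

I read the structures before anything else. Partner A has a six-membered ring. A methoxy group stands para to N4. Partner B has a three-membered ring of one carbon and two oxygens. C7 also bears a methyl group and a trifluoromethyl group. I write down the changes. N4-O9 forms. O9-O2 breaks. O9-C7 breaks. O2-C7 rises to a double bond.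

Now I follow the forecaster step by step. The forecaster reasoned that the trifluoromethyl group would make the peroxide oxygens strongly electrophilic. It reasoned that the methoxy group would raise the energy of the lone pair on N4. The forecaster expected both groups to push the barrier down, and it guessed a value for the climb from the complex. The forecaster guessed a length for N4-O9 at the transition state and a stretched length for O9-O2. The forecaster expected a strongly exothermic step, since the peroxide would end as a carbonyl compound. That should pull the transition state toward the reactant side. The forecaster reasoned that the oxygen-oxygen bond would need appreciable stretching before the nitrogen could engage. The forecaster concluded that the transition state would be central.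

I turn to the calculation and start at the saddle point. It has a single imaginary frequency of 301i cm-1. I need one convention before any energy. Unless something else is named, barriers are counted from the complex of the two partners and given in electronic energy, in the gas phase, at ωB97M-V/def2-TZVP//B3LYP-D3(BJ)/def2-SVP. I take the overall step. The calculation gives a reaction energy of -31.7 kcal/mol in electronic energy between the minima at the two ends of the path at ωB97M-V/def2-TZVP//B3LYP-D3(BJ)/def2-SVP in the gas phase. How high is the climb? One set of structures, the saddle point and the minima on both sides as optimised at B3LYP-D3(BJ)/def2-SVP, gives a barrier in electronic energy above the complex of the two partners in the gas phase of 8.0 kcal/mol at B3LYP-D3(BJ)/def2-SVP, 7.9 kcal/mol at B3LYP-D3(BJ)/6-31G(d), 11.6 kcal/mol at PBE0-D3(BJ)/def2-SVP, 15.8 kcal/mol at ωB97X-D/def2-SVP and 17.3 kcal/mol at ωB97M-V/def2-TZVP. The blind forecast of 12.0 kcal/mol for the barrier in electronic energy above the complex of the two partners at ωB97M-V/def2-TZVP//B3LYP-D3(BJ)/def2-SVP in the gas phase lies 5.3 kcal/mol under the calculated value.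

Now the geometry. I take the forming bond. The optimised structures have N4-O9 measuring 1.29 Å at the product end of the path and N4-O9 measuring 1.83 Å at the transition state. The forecast of 2.00 Å for N4-O9 is 0.17 Å longer than the calculated value. I move to the peroxide bond. Along the computed path I see O9-O2 measuring 1.50 Å at the reactant end of the path and O9-O2 measuring 1.90 Å at the transition state. The forecast of 1.85 Å for O9-O2 is 0.05 Å shorter than the calculated value and counts as a hit. The third bond is next. Here I find O9-C7 measuring 1.37 Å at the reactant end of the path and O9-C7 measuring 1.42 Å at the transition state.

What does it cost each partner to reach this shape? The electronic distortion energy of partner B at B3LYP-D3(BJ)/def2-SVP in the gas phase, 27.7 kcal/mol, is larger than that of partner A, 1.7 kcal/mol. Set against that stands an electronic interaction energy of -29.7 kcal/mol between the two distorted partners at the transition state at B3LYP-D3(BJ)/def2-SVP in the gas phase.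

Now the electrons. By bond order is meant the Wiberg bond order in the IAO basis, by charge the IAO charge, at B3LYP-D3(BJ)/def2-SVP. Partner A has given up 0.47 e of charge at the transition state, and partner B has taken up 0.47 e of charge at the transition state. I check this atom by atom. On the nitrogen I find -0.31 e on N4 at the reactant end of the path and -0.05 e on N4 at the transition state. On the departing oxygen I find -0.23 e on O2 at the reactant end of the path and -0.47 e on O2 at the transition state.

One question remains: how far has each bond come? For the new bond, N4-O9 stands at 38% of its change in bond order. For the peroxide bond, O9-O2 stands at 52% of its change in bond order. For the third bond, O9-C7 stands at 10% of its change in bond order. The three forming and breaking bonds have made 33% of their change in bond order on average. Along the path the bonds change in one stage. As for the sequence, along the path O9-C7 lags behind O9-O2. The blind forecast that the transition state would be central does not hold: the transition state is early.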